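Every member of this series joins a diazo compound to one and the same alkyne, and the methyl member shows the frame as drawn: `C[CH:4]=[N+:6]=[N-:8].COC(OC)[C:5]#[CH:7]>>COC(OC)[C:5]1=[CH:7][C@@H:4](C)[N:6]=[N:8]1`. The alkyne `[CH:7]#[C:5]C(OC)OC` has a hydrogen on its terminal carbon C7. Its inner carbon C5 bears a carbon with two methoxy groups and one hydrogen. The diazo compound is a chain of three atoms: C4 at one end, N6 with a formal positive charge in the middle, and N8 with a formal negative charge at the other end. C4 bears one hydrogen and the group that varies, which therefore sits directly on a reacting atom. Each end of the chain meets one end of the alkyne. The bonds C4-C7 and N8-C5 form, and the reacting atoms C4, N6, N8, C5 and C7 make up a ring of five atoms at the transition state. C4-N6, a double bond in the diazo compound, drops to a single bond in the ring. C7-C5 is a triple bond in the alkyne and a double bond in the ring. The product of the methyl member, `COC(OC)[C:5]1=[CH:7][C@@H:4](C)[N:6]=[N:8]1`, has C4 as the saturated ring carbon, bonded to N6 and C7. C7 keeps its hydrogen, and C5 keeps the carbon with the two methoxy groups.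

As drawn, the members fall into two pairs. The methyl member `C[CH:4]=[N+:6]=[N-:8]` and the ethyl member `CC[CH:4]=[N+:6]=[N-:8]` have a saturated carbon attached to C4, and the ethyl group extends the chain by one further carbon. The methoxycarbonyl member `COC(=O)[CH:4]=[N+:6]=[N-:8]` and the acetyl member `CC(=O)[CH:4]=[N+:6]=[N-:8]` have a carbonyl carbon attached to C4. That carbonyl carbon bears a methoxy oxygen in the methoxycarbonyl group and a methyl group in the acetyl group.

The forecaster reasoned that the barrier would depend mainly on how readily the diazo compound would give electron density from its carbon end. The forecaster thought that a methyl or ethyl group on C4 would push electron density into the chain and leave C4 eager to bond to C7. The forecaster argued that a carbonyl group on C4 would spread the negative character onto its oxygen and make the diazo compound sluggish. The forecaster concluded that the methyl and ethyl members should sit below the two carbonyl members. The forecaster judged that methyl and ethyl would donate almost equally. The forecaster reasoned that the ethyl group would take up more room near C4, so the methyl member should lie marginally below it. The forecaster argued that the acetyl carbonyl would be the stronger acceptor because no alkoxy oxygen would attenuate it. The acetyl group should then stabilize its diazo compound more and should give a barrier above that of the methoxycarbonyl member. The barriers should therefore rise from the methyl member through the ethyl member and the methoxycarbonyl member to the acetyl member.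

Energies now enter the account, and unless something else is named, an energy here is an electronic energy at ωB97M-V/def2-TZVP on geometries from B3LYP-D3(BJ)/def2-SVP in the gas phase and a barrier is counted from the separated molecules. On the heights of the four climbs, the blind forecast that the barriers would rise in the order the methyl member, the ethyl member, the methoxycarbonyl member and the acetyl member does not hold: in rising order of the barrier in electronic energy above the separated molecules at ωB97M-V/def2-TZVP//B3LYP-D3(BJ)/def2-SVP in the gas phase: the ethyl member, 12.2 kcal/mol, and the methyl member, 12.5 kcal/mol, about the same; the acetyl member, 16.0 kcal/mol; the methoxycarbonyl member, 17.4 kcal/mol. The calculation places a range of 5.2 kcal/mol between the lowest and the highest value of the barrier in electronic energy above the separated molecules at ωB97M-V/def2-TZVP//B3LYP-D3(BJ)/def2-SVP in the gas phase in the series.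

Which quantity changes from member to member along with these barriers? One candidate is the energy of the ring-forming step itself. For this step, in rising order of the reaction energy in electronic energy between the separate, relaxed molecules of the two sides at ωB97M-V/def2-TZVP//B3LYP-D3(BJ)/def2-SVP in the gas phase: the ethyl member, -60.9 kcal/mol, and the methyl member, -60.5 kcal/mol, about the same; the acetyl member, -50.9 kcal/mol; the methoxycarbonyl member, -49.4 kcal/mol. Does the reaction energy go along with the barrier here?

Among the four members, in every pair that differs in both, the lower barrier in electronic energy above the separated molecules at ωB97M-V/def2-TZVP//B3LYP-D3(BJ)/def2-SVP in the gas phase goes with the lower reaction energy between the separate, relaxed molecules of the two sides.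

The geometry at the saddle point comes into view next. For the forming bond, in rising order of the length of C4-C7 at the transition state: the acetyl member, 2.19 Å, and the methoxycarbonyl member, 2.20 Å, about the same; the ethyl member, 2.24 Å, and the methyl member, 2.24 Å, about the same. How far have the two new bonds come at that point? Here by bond order is meant the Wiberg bond order in the IAO basis, by charge the IAO charge, at B3LYP-D3(BJ)/def2-SVP. The transition state is early in all four members. Counted for each new bond, C4-C7 has covered 29% of the way to its product bond order at the transition state of the methyl member, while N8-C5 has covered 20% of the way to its product bond order. C4-C7 has covered 29% of the way to its product bond order at the transition state of the ethyl member, and N8-C5 has covered 20% of the way to its product bond order. Among the structures with a carbonyl group, C4-C7 has covered 32% of the way to its product bond order at the transition state of the methoxycarbonyl member, and N8-C5 has covered 25% of the way to its product bond order. Turning to the remaining structure, C4-C7 has covered 32% of the way to its product bond order at the transition state of the acetyl member, and N8-C5 has covered 25% of the way to its product bond order.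

Where do the charges sit? On the alkyne side, the calculation places a charge of -0.23 e on C7 at the transition state of the methyl member and a charge of -0.08 e on C5. The same two atoms bear a charge of -0.22 e on C7 at the transition state of the methoxycarbonyl member and a charge of -0.07 e on C5. At the diazo carbon, which carries the varied group, in rising order of the charge on C4 at the transition state: the methoxycarbonyl member, -0.17 e, and the acetyl member, -0.16 e, about the same; the ethyl member, -0.13 e, and the methyl member, -0.12 e, about the same. Does the charge on C4 go along with the barrier here?

Among the four members, in every pair that differs in both, the lower barrier in electronic energy above the separated molecules at ωB97M-V/def2-TZVP//B3LYP-D3(BJ)/def2-SVP in the gas phase goes with the less negative charge on C4 at the transition state; in one further pair the barrier differs though that charge does not.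

The other end of the three-atom chain is N8. At this atom, in rising order of the charge on N8 at the transition state: the ethyl member, -0.10 e, and the methyl member, -0.10 e, about the same; the acetyl member, -0.07 e, and the methoxycarbonyl member, -0.05 e, about the same. Does the charge on N8 go along with the barrier here?

Among the four members, in every pair that differs in both, the lower barrier in electronic energy above the separated molecules at ωB97M-V/def2-TZVP//B3LYP-D3(BJ)/def2-SVP in the gas phase goes with the more negative charge on N8 at the transition state; in one further pair the barrier differs though that charge does not.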